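The question is which bonds change between the labelled atoms in the step `CCC[C:5](=[CH2:8])[N-:2][N+:7]#[C:3]c1ccccc1>>CCC[C:5]1=[N:2][N:7]=[C:3](c2ccccc2)[CH2:8]1`, and how high its barrier is. C3 carries a phenyl group and no hydrogen. C5 carries a straight propyl chain, and C8, joined to C5 by a double bond, is a methylene end with two hydrogens. Between C5 and C3 stand the two nitrogens, N2 and N7.

The step drawn here, read from left to right, is a 1,5-electrocyclisation of an N-vinyl nitrile imine.

The reactant `CCC[C:5](=[CH2:8])[N-:2][N+:7]#[C:3]c1ccccc1` is an open chain, and its five reacting atoms run in the row C8, C5, N2, N7, C3. N2 bears the formal negative charge and has single bonds to C5 and to N7. N7 bears the formal positive charge and is joined to C3 by a triple bond. The two ends of the row, C3 and C8, share no bond in the reactant, and the step links them.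

C3-C8 forms, and it is the one new bond of the step. C5-C8 drops to a single bond. N2-C5 rises to a double bond. C3-N7 drops to a double bond. N2-N7 is drawn as a single bond on both sides of the arrow. No bond breaks as drawn, and no hydrogen changes its atom.

The product `CCC[C:5]1=[N:2][N:7]=[C:3](c2ccccc2)[CH2:8]1` is a neutral five-membered ring with no formal charges. Its two carbon-nitrogen double bonds flank the N2-N7 link, C3 bears the phenyl group, C5 bears the propyl chain, and C8 is now a ring methylene bonded to both of them.

On geometries from B3LYP-D3(BJ)/def2-SVP throughout: electronic energies in the gas phase, with barriers from the reactant at its lowest located minimum. This step's barrier is 17.0 kcal/mol at B3LYP-D3(BJ)/def2-SVP and 13.3 kcal/mol at ωB97M-V/def2-TZVP: it moves by -3.7 kcal/mol. In its class, 52 steps computed alike, the same change comes to -3.2 kcal/mol in the median and to between -4.3 kcal/mol and -2.9 kcal/mol in eight of ten: this step lies inside that span. The barrier at B3LYP-D3(BJ)/def2-SVP with the class's median added came within 1.1 kcal/mol of the barrier at ωB97M-V/def2-TZVP in eight of ten or more of these steps: allow for as much on a next step of the class. This step's own sum, 13.8 kcal/mol, misses its barrier at ωB97M-V/def2-TZVP by 0.5 kcal/mol: within the allowance; with nothing added the two barriers lie 3.7 kcal/mol apart; this step is itself among the 52 steps counted.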